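Two reactions for these notes: `COC(=O)[CH:5]=[N+:1]=[N-:2].CCO[C:6]#[CH:3]>>CCO[C:6]1=[CH:3][C@@H:5](C(=O)OC)[N:1]=[N:2]1` and `COC(=O)[CH:5]=[N+:1]=[N-:2].CO[C:6]#[CH:3]>>COC(=O)[C@H:5]1[N:1]=[N:2][C:6](OC)=[CH:3]1`.

Taken from left to right as drawn, each of the two reactions is a 1,3-dipolar cycloaddition of a diazo compound to an alkyne.

The single change between the two structures: the ethoxy member carries an ethoxy group and the methoxy member a methoxy group, in each case bonded to C6 through its oxygen. On the left of each reaction stand two molecules. One is common to both members: the diazo compound, with the methyl ester group on C5, C5 double-bonded to N1, N1 double-bonded to N2, a formal plus charge on N1 and a formal minus charge on N2. The other is the alkyne, with the triple bond C3-C6, a hydrogen on C3 and the varied group on C6. On the right of each reaction stands one molecule, a five-membered ring of C5, N1, N2, C6 and C3. Two bonds are new there: C5-C3 forms and N2-C6 forms. C5-N1 drops to a single bond, C3-C6 is drawn as a double bond, and the formal charges on N1 and N2 are gone. On both sides of both members, the varied group sits directly on C6, an atom whose bonds change.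

Lower means more negative or less positive, and a lower member is named only where the two differ by more than 1.0 kcal/mol; right-hand side less left-hand side, taken between the separate, relaxed molecules of the two sides: that is either member's reaction energy; the same structures, those optimised in the gas phase, are used in both media; what is compared throughout is the electronic reaction energy at B3LYP-D3(BJ)/def2-SVP.

In the gas phase the reaction energy of the ethoxy member is -54.7 kcal/mol and that of the methoxy member -55.1 kcal/mol: too close to call, the difference being 0.4 kcal/mol.

In a conductor-like polarizable continuum model of acetonitrile, -53.6 kcal/mol is computed as the reaction energy of the ethoxy member, -56.0 kcal/mol as that of the methoxy member; the difference comes to 2.4 kcal/mol, and the lower value belongs to the methoxy member.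

On paper, the methoxy member's reaction forwards and the ethoxy member's backwards add up to an exchange, whose energy is the methoxy member's reaction energy less the ethoxy member's.

As the medium changes, the ethoxy member's reaction energy shifts by +1.1 kcal/mol, the methoxy member's by -0.9 kcal/mol; that takes the difference from -0.4 kcal/mol to -2.4 kcal/mol: a change of 2.0 kcal/mol.

The count for this class covers 329 pairs built from 315 reactions: signs aside, the median is 1.0 kcal/mol for a reaction energy's shift and 0.6 kcal/mol for a difference's change, and 1.6 kcal/mol bounds the change in eight pairs out of ten; 261 pairs can be ranked in the gas phase, and in the conductor-like model of acetonitrile the ranking is unchanged in 227, reversed in none and lost, as too close, in 34; the pairs counted for the class include this pair.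

If a pair is a new one of this class, the difference in the conductor-like model of acetonitrile can be put equal to the one in the gas phase, a rule that is off by 1.6 kcal/mol or less eight times out of ten; the ranking is kept in 227 of 261 ranked pairs; single reaction energies are shifted more, but less than twice as much: 1.0 kcal/mol against 0.6 kcal/mol in the median; the counts compare one setting with the other and give no verdict on the continuum model.

For this pair the rule is off by 2.0 kcal/mol, a miss outside the 1.6 kcal/mol that covers eight pairs in ten; no ranking can be given in the gas phase; in the conductor-like model of acetonitrile the methoxy member is the lower.

How often such an estimate holds was counted on some computed cases of the class; for further cases it may hold less often.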